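Look at what is drawn on the board before you touch a single number. Our first case is `[CH2:4]=[NH+:9][CH2-:8].CN(C)C(=O)[CH:2]=[C:7](C)C>>CN(C)C(=O)[C@H:2]1[CH2:8][NH:9][CH2:4][C:7]1(C)C`. Which groups sit on the reacting atoms of the alkene? C7 carries two methyl groups, and C2 carries one hydrogen and a dimethylcarbamoyl group. The second alkene is `C[C:7](C)=[CH:2]C1CCC1`, with the same two methyl groups on C7 and a cyclobutyl group on C2. The other reactant, `[CH2:4]=[NH+:9][CH2-:8]`, is the same in both cases. So what has changed? One group, and it sits on C2, an atom that gains a bond. C4-C7 and C8-C2 are the two new bonds, and a ring of five atoms closes.

What might you forecast from the drawings alone? The forecaster reasoned that the dipole would be electron-rich and that the barrier should depend on how low the alkene's empty orbital lies. It reasoned that the amide carbonyl on C2 would polarise the double bond and accept charge from the dipole. The forecaster expected the cyclobutyl group to do nothing for that empty orbital. The forecaster concluded that the dimethylcarbamoyl member would have the lower barrier, and it expected the gap to stay limited because an amide would be only a weak acceptor.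

Unless something else is named, barriers are counted from the separated molecules and given in electronic energy, in the gas phase, at ωB97M-V/def2-TZVP//B3LYP-D3(BJ)/def2-SVP. The blind forecast that the dimethylcarbamoyl member would have the lower barrier holds: the barrier in electronic energy above the separated molecules at ωB97M-V/def2-TZVP//B3LYP-D3(BJ)/def2-SVP in the gas phase for the cyclobutyl member, 3.1 kcal/mol, is higher than that for the dimethylcarbamoyl member, -5.2 kcal/mol. On the size of the gap, the blind forecast of 4.0 kcal/mol for the gap by which the dimethylcarbamoyl member would lie below the other, both barriers taken in electronic energy above the separated molecules at ωB97M-V/def2-TZVP//B3LYP-D3(BJ)/def2-SVP in the gas phase, came out 4.3 kcal/mol too small. How far apart do the two members stand? The barrier in electronic energy above the separated molecules at ωB97M-V/def2-TZVP//B3LYP-D3(BJ)/def2-SVP in the gas phase of the cyclobutyl member lies 8.3 kcal/mol above that of the dimethylcarbamoyl member.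

Now open up each transition state. The dimethylcarbamoyl member's is endo, with the amide carbonyl s-cis to the reacting double bond beside it, and the cyclobutyl member's is endo. For the bonds and atoms, charges are IAO charges and bond orders are Wiberg bond orders in the IAO basis, at B3LYP-D3(BJ)/def2-SVP. The transition state is early in both members.

Start with C8-C2, the new bond at the changed atom. The share of its change in bond order that C8-C2 has made at the transition state of the cyclobutyl member, 25%, is larger than that at the transition state of the dimethylcarbamoyl member, 15%. C8-C2 and C4-C7 are about equally far along at the transition state of the cyclobutyl member. And the other new bond, and the two ends of the dipole? The two members are about the same in the share of its change in bond order that C4-C7 has made, the charge on C4 and the charge on C8, all at the transition state.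

Where does the step end? The reaction energy in electronic energy between the separate, relaxed molecules of the two sides at ωB97M-V/def2-TZVP//B3LYP-D3(BJ)/def2-SVP in the gas phase for the dimethylcarbamoyl member, -72.0 kcal/mol, and that for the cyclobutyl member, -71.5 kcal/mol, are about the same.

Back at the transition state, you should look at the two alkene carbons. The charge on C2 at the transition state of the cyclobutyl member, -0.17 e, is more positive than that at the transition state of the dimethylcarbamoyl member, -0.27 e. The charge on C7 at the transition state of the dimethylcarbamoyl member, 0.06 e, is more positive than that at the transition state of the cyclobutyl member, 0.00 e.

Does the charge on C7 at the transition state go along with the barrier here?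

In this pair the lower barrier in electronic energy above the separated molecules at ωB97M-V/def2-TZVP//B3LYP-D3(BJ)/def2-SVP in the gas phase goes with the more positive charge on C7 at the transition state.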